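Look at the reactant with me, `C[CH:2]([N:3]=[CH2:6])[CH3:5]`, and start with what sits on the reacting atoms. C2 is a saturated carbon that carries one hydrogen, two methyl groups and the nitrogen N3. One of those methyl groups is C5. N3 is doubly bonded to C6, a terminal methylene carbon, and H6 is one of its hydrogens. What has to happen? The whole step is `C[CH:2]([N:3]=[CH2:6])[CH3:5]>>C[CH:2]=[N+:3]=[CH-:6].[CH4:5]`. C2-C5 breaks. C6-H6 breaks. C5-H6 forms. The methyl group leaves as methane, `C`, and what remains is `[CH-:6]=[N+:3]=[CH:2]C`, drawn with a positive formal charge on N3 and a negative one on C6.

What would you expect from the drawings alone? A forecaster who saw only the structures reasoned that H6 would have to reach C5 across the nitrogen in an awkward arrangement. It reasoned that H6 would be hard to remove from a trigonal carbon. The forecaster judged the charge-separated fragment to be costly and without groups that could help it, so the forecaster expected a very costly climb. It reasoned that the transition state should therefore come late. On the sequence, the forecaster thought that C2-C5 and C6-H6 would loosen at the start, and that C5-H6 would form only at the end. The forecaster concluded that C6-H6 would change before C5-H6, and that the capture of the hydrogen would make up a second stage of the path.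

Now we walk along the computed path. Two conventions come before anything else. On energies, what follows is electronic energy at B3LYP-D3(BJ)/def2-SVP in the gas phase wherever nothing else is named, with each barrier counted from the minimum at the reactant end of the path. On bonding, the bond orders are of Wiberg's kind, in the IAO basis.

Where do the three bonds stand in the middle of the stretch? Keep your eye on H6 between its two carbons, and on the distance of the methyl carbon from C2: 49% into the stretch of the path in which the bonds change, the electronic energy at B3LYP-D3(BJ)/def2-SVP in the gas phase stands at 77.0 kcal/mol above the minimum at the reactant end of the path; C5-H6 is 1.56 Å long (bond order 0.31), C6-H6 is 1.26 Å long (0.65), C2-C5 is 2.39 Å long (0.48).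

Where is the top? The calculation places it for you: the transition state lies at 55% of the stretch of the path in which the bonds change. At that place on the path, at the transition state, C5-H6 and C6-H6 are about equally far along. On the position of the saddle point, the blind forecast that the transition state would be late does not hold: judged by how far the bond changes have come, the transition state is central.

How high is it? The path's own top corresponds to a barrier in electronic energy above the minimum at the reactant end of the path at B3LYP-D3(BJ)/def2-SVP in the gas phase that comes to 79.0 kcal/mol. A single-point energy on the same geometries yields a barrier in electronic energy above the minimum at the reactant end of the path at ωB97M-V/def2-TZVP//B3LYP-D3(BJ)/def2-SVP in the gas phase that comes to 85.7 kcal/mol. As for the height, the blind forecast of 88.0 kcal/mol for the barrier in electronic energy above the minimum at the reactant end of the path at B3LYP-D3(BJ)/def2-SVP in the gas phase lies 9.0 kcal/mol over the calculated value.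

Next, go past the top and ask where H6 now belongs, and what is left between C2 and the methyl carbon: 76% into the stretch of the path in which the bonds change, the electronic energy at B3LYP-D3(BJ)/def2-SVP in the gas phase stands at 65.8 kcal/mol above the minimum at the reactant end of the path; C5-H6 is 1.12 Å long (bond order 0.84), C6-H6 is 1.73 Å long (0.13), C2-C5 is 2.51 Å long (0.08).

Do the bonds change in one sweep or in separate phases? The blind forecast that the path would run in two stages does not hold: along the path the bonds change in one stage. And which of the two bonds to H6 moves before the other? Here the midpoints of change are what the path offers: C6-H6 reaches half of its change at 55% of the stretch of the path in which the bonds change, and C5-H6 reaches half of its change at 55% of that stretch. Turning to the sequence, the blind forecast that C6-H6 would change before C5-H6 along the path stays open: the calculation does not settle it.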